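As drawn, `[CH:3]#[C:6]c1c(F)c(F)c(F)c(F)c1F` carries a hydrogen on C3 and a pentafluorophenyl ring on C6, and `[CH:3]#[C:6]c1ccc(Cl)cc1` has the same hydrogen on C3 with a 4-chlorophenyl ring on C6. Both alkynes meet the same partner, `[CH2:4]=[NH+:7][CH2-:8]`, in which the end carbons C4 and C8 are both attached to N7, with a formal positive charge on N7 and a formal negative charge on C8. For the pentafluorophenyl member the step is drawn as `[CH2:4]=[NH+:7][CH2-:8].Fc1c(F)c(F)c([C:6]#[CH:3])c(F)c1F>>Fc1c(F)c(F)c([C:6]2=[CH:3][CH2:4][NH:7][CH2:8]2)c(F)c1F`. C4-C3 forms, C8-C6 forms, and a five-membered ring closes. C4-N7 drops to a single bond, and C3-C6, drawn triple in the alkyne, stands double in the ring. The varied group is attached directly to C6, an atom that gains a bond, and sits one atom away from C3, which gains a bond as well.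

From the structures alone, the forecaster pictured the alkyne as the partner that receives electrons from the filled orbital of the other molecule. It reasoned that anything lowering the empty orbital of the alkyne would lower the barrier. The forecaster expected the 4-chlorophenyl ring to perturb the alkyne only slightly. It expected the five fluorines of the other ring to pull density away and lower that orbital considerably. The forecaster concluded that the pentafluorophenyl alkyne would have the lower barrier, and that the gap between the two would be moderate.

Unless the sentence names something else, read every energy as electronic energy at ωB97M-V/def2-TZVP on geometries from B3LYP-D3(BJ)/def2-SVP in the gas phase and every barrier as measured from the separated molecules. As to the order of the two barriers, the blind forecast that the pentafluorophenyl member would have the lower barrier holds: the barrier in electronic energy above the separated molecules at ωB97M-V/def2-TZVP//B3LYP-D3(BJ)/def2-SVP in the gas phase for the pentafluorophenyl member, -2.2 kcal/mol, is lower than that for the 4-chlorophenyl member, 0.7 kcal/mol. The blind forecast of 3.0 kcal/mol for the gap by which the pentafluorophenyl member would lie below the other, both barriers taken in electronic energy above the separated molecules at ωB97M-V/def2-TZVP//B3LYP-D3(BJ)/def2-SVP in the gas phase, came out 0.1 kcal/mol too large, which counts as a hit. In the calculation, the barrier in electronic energy above the separated molecules at ωB97M-V/def2-TZVP//B3LYP-D3(BJ)/def2-SVP in the gas phase of the 4-chlorophenyl member lies 2.9 kcal/mol above that of the pentafluorophenyl member.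

How far does the change at C6 reach into the transition state? In each member the reacting atoms form a ring of five atoms at that point. Bond orders are Wiberg bond orders in the IAO basis and charges are IAO charges, at B3LYP-D3(BJ)/def2-SVP. The transition state is early in both members. The varied ring sits on C6. The bond to ask about is C8-C6, and then C4-C3, which closes at the neighbouring alkyne carbon. For these two bonds and the carbons around them, the two members are about the same in the mean share of their change in bond order that the two forming bonds have made, the charge on C4, the charge on C8, the charge on C6 and the synchronicity, all at the transition state. The one reacting carbon left to inspect is C3, the atom that bears the hydrogen, and there the charge on C3 at the transition state of the pentafluorophenyl member, -0.20 e, is more positive than that at the transition state of the 4-chlorophenyl member, -0.23 e.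

The step ends in the rings `Fc1c(F)c(F)c(C2=CCNC2)c(F)c1F` and `Clc1ccc(C2=CCNC2)cc1`, and for this end point the reaction energy in electronic energy between the separate, relaxed molecules of the two sides at ωB97M-V/def2-TZVP//B3LYP-D3(BJ)/def2-SVP in the gas phase for the pentafluorophenyl member, -88.8 kcal/mol, is lower than that for the 4-chlorophenyl member, -87.6 kcal/mol. For comparison, the barrier in electronic energy above the separated molecules at B3LYP-D3(BJ)/def2-SVP in the gas phase for the pentafluorophenyl member, -5.1 kcal/mol, is lower than that for the 4-chlorophenyl member, -1.8 kcal/mol.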